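The step as drawn is `C[SiH2:9][CH2:8]/[CH:2]=[CH:1]/c1cccnc1>>C[SiH2:9][C@@H:1](c1cccnc1)[CH:2]=[CH2:8]`. On the left, Si9 carries a methyl group and two hydrogens and is bonded to C8, a methylene carbon. C8, C2 and C1 form a chain of three carbons, with a double bond between C2 and C1. C1 also bears a pyridine ring and one hydrogen, and C2 bears one hydrogen. On the right, Si9 stands on C1, and C2 and C8 make up a vinyl group with C8 as its methylene end. C1 now holds four different groups: the silyl group, the ring, the vinyl group and one hydrogen. C8 holds two hydrogens on both sides, and C2 sits in the middle of the chain on both sides. The ring and the methyl group on Si9 are drawn alike on both sides.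

As drawn, from left to right, this step is a 1,3-silyl shift of an allylsilane.

Silicon changes its carbon partner across the chain: Si9-C1 forms and Si9-C8 breaks. In the same step C2-C1 drops to a single bond and C8-C2 rises to a double bond.

Two conventions come in here. By bond order is meant the Wiberg bond order in the IAO basis. Unless something else is named, an energy here is an electronic energy at B3LYP-D3(BJ)/def2-SVP in the gas phase and a barrier is counted from the minimum at the reactant end of the path. The pair to watch along the path is Si9-C8 and Si9-C1. 26% of the way along the stretch of the path in which the bonds change, the electronic energy at B3LYP-D3(BJ)/def2-SVP in the gas phase lies 38.3 kcal/mol above the minimum at the reactant end of the path; Si9-C1 measures 2.59 Å (bond order 0.06), Si9-C8 measures 2.14 Å (0.58).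

Where on the path does the transition state lie? The transition state comes at 53% of the stretch of the path in which the bonds change.

How high does it stand? The saddle point carries a 48.7 kcal/mol barrier in electronic energy above the minimum at the reactant end of the path at B3LYP-D3(BJ)/def2-SVP in the gas phase. Beside it stands a 48.4 kcal/mol barrier in electronic energy above the minimum at the reactant end of the path at ωB97M-V/def2-TZVP//B3LYP-D3(BJ)/def2-SVP in the gas phase.

The path runs in one stage. Silicon has two bonds in play, Si9-C8 and Si9-C1. Do Si9-C8 and Si9-C1 change together, or one after the other? Along the path Si9-C1 lags behind Si9-C8. In numbers, Si9-C8 is half changed at 34% of the stretch of the path in which the bonds change, and Si9-C1 is half changed at 68% of that stretch.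

The pair to look at again is Si9-C8 and Si9-C1. 98% of the way along the stretch of the path in which the bonds change, the electronic energy at B3LYP-D3(BJ)/def2-SVP in the gas phase lies 26.5 kcal/mol above the minimum at the reactant end of the path; Si9-C1 measures 1.98 Å (bond order 0.74), Si9-C8 measures 2.89 Å (0.03). At 98% of that stretch the path is not yet at its end: the energy there lies 20.2 kcal/mol above the minimum at the product end of the path. The calculation gives a reaction energy that comes to 6.3 kcal/mol in electronic energy between the minima at the two ends of the path at B3LYP-D3(BJ)/def2-SVP in the gas phase.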